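Student: How far does the computed barrier of a step like this one shift, and what margin do I keep on the next step of its kind?

Tutor: Start with the groups at the reacting atoms in `COC(=O)[N-:3][N+:2](C)=[CH2:4].Cl[C:9]#[CH:7]>>COC(=O)[N:3]1[N:2](C)[CH2:4][CH:7]=[C:9]1Cl`. As drawn, from left to right, this step is a 1,3-dipolar cycloaddition of an azomethine imine to an alkyne. In the azomethine imine, N3 carries the formal negative charge and the ester group, a methoxycarbonyl group. Its neighbour N2 carries the formal positive charge and a methyl group, and a double bond joins N2 to C4, a methylene end. The alkyne is chloroacetylene: C9 bears the chlorine, C7 bears a hydrogen, and a triple bond joins these two carbons. Two bonds form between the molecules: C4-C7 forms, and N3-C9 forms. C4-N2 drops to a single bond, and C7-C9 drops to a double bond. The product is a five-membered ring of N3, N2, C4, C7 and C9, and neither nitrogen carries a formal charge in it.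

All barriers rest on electronic energies from B3LYP-D3(BJ)/def2-SVP; the zero of every barrier is the separated molecules; every structure stays as optimised in the gas phase; a solvent model changes the energy alone. This step's barrier stands at 3.1 kcal/mol in the gas phase and at 6.0 kcal/mol in a conductor-like polarizable continuum model of acetonitrile; that makes a shift of +2.9 kcal/mol. In the class as counted, 187 steps, the shifts centre on a median of +3.1 kcal/mol, with eight of ten inside +1.7 kcal/mol to +5.7 kcal/mol; this step, itself counted, lies within that span. For a further step that belongs to this class, its barrier in the gas phase plus 3.1 kcal/mol stands for the one in the conductor-like model of acetonitrile, plus or minus 2.6 kcal/mol, the farthest that the span runs from its median; what the margin covers is the shift's spread among the counted steps, not a model's error; at 2.6 kcal/mol the margin is over half of the median's 3.1 kcal/mol: the rule says which way the barrier shifts rather than how far. On the present step 3.1 kcal/mol plus 3.1 kcal/mol comes out at 6.2 kcal/mol; the barrier computed in the conductor-like model of acetonitrile is 6.0 kcal/mol, so that 0.2 kcal/mol lies between the two, inside the margin; the barrier in the gas phase, left as it is, lies 2.9 kcal/mol from the value computed in the conductor-like model of acetonitrile.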